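Every bond stays in place through this step, and the last drawing repeats the first.

`C[CH2:1][n:5]1n[cH:14][c:11](-[c:12]2ccc([OH:4])c[cH:15]2)[c:16]1-[c:7]1[c:9]([OH:2])c([C@@H]2O[C@H](C[OH:3])[C@@H](O)[C@@H](O)[C@@H]2[OH:6])c([OH:8])c[cH:13]1`

I look for the moving part. It is the bond C16-C7. On one side sits a five-membered ring holding N5 and its neighbouring nitrogen. On the other sits a six-membered ring with hydroxy groups on C9 and on a carbon further round, and a sugar ring on the carbon between them. The motion is a biaryl-type turn through the plane. I list what flanks the axis. Next to the axis, C11 bears an aryl ring, N5 bears a methylene carbon, C13 bears a hydrogen and C9 bears a hydroxy group.

The forecaster saw this drawing and no number. Substituents flanked the axis on three of its four corners, and the forecaster took the start to be strongly twisted, held short of a right angle by a small hydroxy group that could lean towards the nitrogen side of the other ring. In the flat form, the methylene on N5 was seen pressing on H13, while the hydroxyphenyl ring on C11 met the hydroxy group on C9, and this second contact was judged the more severe. The forecaster thought that contact was eased as the hydroxyphenyl ring could present its face to the oxygen, and that the ethyl group could swing its methyl out of the plane. The five-membered ring splayed its substituents outward, which seemed to soften the clash compared with a six-membered biaryl. Opening angles at C16 and C7 and a little buckling were expected to absorb the rest, and flattening traded any favourable contact in the start for some conjugation. All of this pointed the forecaster to a moderate barrier.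

The neural network potential OrbMol v2 supplied both energies and geometries. Which atoms pass which? At the transition state N5 faces C13 and C11 faces C9. How far does the axis turn? The twist about C16-C7 reads 1° in the transition structure, against about 65° before the turn and about 50° after the turn. At the saddle point the torsion angle N5-C16-C7-C9 comes to 180°. I go to the two passing points. H1 sits on the ethyl methylene, and H13 on C13. Where N5 passes C13, the nearest approach is H1···H13 at 1.77 Å. C12 starts the phenol ring, and O2 sits on C9. Where C11 passes C9, C12···O2 closes to 2.52 Å at the saddle. The angle C16-C7-C9 passes from 118° before the turn to 122° at the transition state and to 120° after the turn. The group joined through C11-C12 turns as well.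

I move out to the far ends. H4 sits on the phenol oxygen, and O3 on the side arm of the sugar. The contact H4···O3 stands at 5.0 Å in the transition state, against 8.7 Å before the turn and 2.0 Å after the turn. H6 sits on a sugar hydroxy group, and O8 on the main ring beside the sugar. Before the turn the distance H6···O8 is 2.3 Å, at the saddle point 2.2 Å, after the turn 3.4 Å.

The potential imitates ωB97M-V/def2-TZVPD. What does this passage cost? Values are gas-phase electronic energy, measured from the starting minimum, save where noted. I read a barrier of 19.1 kcal/mol in electronic energy. The barrier comes from a single initial conformer. Beside it I write 20.1 kcal/mol as the free energy of activation at 298 K (low modes treated after Grimme). Then I compare the two ends. The end minus the start is 0.2 kcal/mol in electronic energy, too little to call one the lower. In free energy at 298 K, the end minus the start is 0.7 kcal/mol. Only this passage was computed, not the one that brings N5 past C9.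

Now I settle the forecast. The guess of 15.0 kcal/mol for the barrier in electronic energy lay 4.1 kcal/mol too low. For the twist at the start the guess stood at 70°, about 5° too wide.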